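The groups at the reacting atoms can be read straight off the drawing: `c1ccc([C:6]#[N+:4][CH2-:7])cc1.FC(F)(F)C[C:2]#[CH:3]>>FC(F)(F)C[C:2]1=[CH:3][C:6](c2ccccc2)=[N:4][CH2:7]1`. As drawn, from left to right, this step is a 1,3-dipolar cycloaddition of a nitrile ylide to an alkyne. In the ylide `c1ccc([C:6]#[N+:4][CH2-:7])cc1`, three atoms in a row take part: C6, N4 and C7. C6 carries a phenyl ring and is tied to N4 by a carbon-nitrogen triple bond. N4 bears a formal positive charge. C7 is a methylene end with two hydrogens and a formal negative charge. In the alkyne `FC(F)(F)C[C:2]#[CH:3]`, C3 is the terminal carbon and carries one hydrogen. C2 carries no hydrogen; its substituent is a methylene group, and that methylene holds a trifluoromethyl group, one atom away from the reacting carbon. Two bonds form. C6-C3 joins the phenyl-bearing carbon to the terminal alkyne carbon, and C7-C2 joins the methylene end of the ylide to the substituted alkyne carbon. C3-C2, a triple bond in the alkyne, is a double bond in `FC(F)(F)C[C:2]1=[CH:3][C:6](c2ccccc2)=[N:4][CH2:7]1`. The carbon-nitrogen triple bond of the ylide is a double bond there as well. Both formal charges are gone in the product, a five-membered ring of C2, C3, C6, N4 and C7. The geometries are those optimised in the gas phase, and a solvent model enters by single-point energies on them; every barrier here is an electronic energy at B3LYP-D3(BJ)/def2-SVP; each barrier stands above the separated molecules. This step's barrier is 4.6 kcal/mol in the gas phase and 5.3 kcal/mol in a conductor-like polarizable continuum model of toluene; the shift with the change of medium is +0.7 kcal/mol. Looking at all 305 counted steps of this class, the median of the shifts is +1.0 kcal/mol, and +0.6 kcal/mol to +1.4 kcal/mol is the span of eight in ten; this step belongs to those counted and lies within that span. With a further step of the class in view, the barrier in the gas phase plus 1.0 kcal/mol serves as the estimate of the one in the conductor-like model of toluene; the margin that goes with the estimate is 0.4 kcal/mol, the farthest that the span runs from its median; such a margin leaves the continuum model's own error aside. Carried out on this step, the rule gives 4.6 kcal/mol plus 1.0 kcal/mol, that is 5.6 kcal/mol, and the calculation in the conductor-like model of toluene has 5.3 kcal/mol, so that 0.3 kcal/mol lies between the two, inside the margin; the barrier in the gas phase, left as it is, lies 0.7 kcal/mol from the value computed in the conductor-like model of toluene.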